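The forecaster saw only the two drawn structures, the list of bonds that change, and the method and medium to be used; it saw no energy, no length and no bond order. The structures are these: the reactant `C[N:6](C)[CH2:7][NH:1][OH:9]` and the product `C[N:6](C)[NH:1][CH2:7][OH:9]`. In the reactant the methylene carbon C7 stands between the dimethylamino nitrogen N6 and the nitrogen N1, which bears the hydroxyl oxygen O9. In the product N1 stands between N6 and C7, and C7 bears O9. Between the two pictures N6-N1 forms, C7-O9 forms, C7-N6 breaks and N1-O9 breaks. The four reacting atoms make a ring of four at the transition state.

The forecaster reasoned that a swap of two single bonds around a four-membered array would have no orbitally easy way to happen in one step, so it expected a costly climb. It mistakenly thought that the lone pair of N6 could support C7 as C7-N6 stretches and so ease the stretching of that bond, but N6 is the atom leaving C7, and such donation would strengthen the bond instead. The forecaster pictured O9 as a hydroxide-like nucleophile toward C7, and it pictured N1 as an amide-like nitrogen taken up by N6, though the amide-like character is probably mistaken, since a nitrogen that loses hydroxide would be electrophilic. It expected charge separation at the transition state, and it reasoned that the gas phase would support such separation poorly, so that the barrier should not sink much below its guess. On the geometry, the forecaster judged that the weak N1-O9 bond should be much stretched, while it thought that the new N6-N1 bond should still be long in the four-membered arrangement. The forecaster concluded that breaking and forming would be about equally developed, so that the transition state should be central.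

Now the saddle point itself. The calculation gives lengths of 1.70 Å for N6-N1 and 2.14 Å for C7-O9 and 1.62 Å for C7-N6 and 2.24 Å for N1-O9 at the transition state. How much bonding these distances carry needs a definition: bond orders are Wiberg bond orders in the IAO basis and charges are IAO charges, at B3LYP-D3(BJ)/def2-SVP on the data set's geometries. With it the calculation gives a bond order of 0.66 for N6-N1 at the transition state and a bond order of 0.26 for N1-O9. For the two bonds at carbon it gives a bond order of 0.69 for C7-N6 and a bond order of 0.22 for C7-O9. On how much of its change each nitrogen bond has made: N6-N1 has made 66% of its change in bond order, and N1-O9 has made 79% of its change in bond order. On the carbon bonds: C7-N6 has made 33% of its change in bond order, and C7-O9 has made 20% of its change in bond order. Over the whole ring, the four forming and breaking bonds have made 49% of their change in bond order on average. The charges speak to the separation of charge: the calculation gives a charge of -0.84 e on O9 and a charge of -0.26 e on N1, beside a charge of -0.08 e on N6 and a charge of 0.04 e on C7.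

The energies need a convention: barriers are counted from the reactant as the data set optimised it on its own; unless something else is named they are given in electronic energy, in the gas phase, at B3LYP-D3/TZVP. The RGD1 data set gives the energies, at B3LYP-D3/TZVP; ours, on the set's geometries, are the bond orders and charges, at B3LYP-D3(BJ)/def2-SVP; the set assigned the saddle point to this reaction with a trained classifier, and it reports no path followed from it at a DFT level. For the forward direction the calculation gives a barrier of 71.1 kcal/mol in electronic energy at B3LYP-D3/TZVP in the gas phase (above the reactant as the data set optimised it on its own). Between the two sides it gives a reaction energy in electronic energy at B3LYP-D3/TZVP in the gas phase (between the molecules of the two sides, each as the data set optimised it on its own) that comes to -14.4 kcal/mol. The way back has an 85.4 kcal/mol reverse barrier in electronic energy at B3LYP-D3/TZVP in the gas phase (above the product as the data set optimised it on its own).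

The verdicts come item by item. On the barrier: the blind forecast of 46.0 kcal/mol for the barrier in electronic energy at B3LYP-D3/TZVP in the gas phase (above the reactant as the data set optimised it on its own) came out 25.1 kcal/mol too low. On the new nitrogen-nitrogen bond: the blind forecast of 1.95 Å for N6-N1 at the transition state came out 0.25 Å too long. On the nitrogen-oxygen bond: the forecast of 1.95 Å for N1-O9 came out 0.29 Å too short. On the position of the saddle point between the two sides: the blind forecast that the transition state would be central holds: the transition state is central.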